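A: Start with what is drawn. `C[C@H:2]1[CH:7]=[C:1](Cl)[CH2:5][S:8]1(=O)=O` is a five-membered ring of S8, C2, C7, C1 and C5. S8 carries two oxygens. C2 carries a methyl group and one hydrogen, C5 two hydrogens, C1 a chlorine and C7 one hydrogen, and C7 and C1 are joined by the ring's double bond.

B: And the second starting structure?

A: `C[C@@H:2]1[CH:7]=[C:1](Cl)[CH2:5][S:8]1(=O)=O` differs at C2 alone: it is the mirror image of the first. The hand drawn is arbitrary, since either enantiomer can take either of the two paths compared here.

B: Which bonds change?

A: C2-S8 breaks and C5-S8 breaks, and S8 leaves with its two oxygens as `O=S=O`. C2-C7 rises to a double bond, C1-C5 rises to a double bond, and C7-C1 drops to a single bond.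

B: Those are the same bonds on both paths. Where is the fork?

A: In the geometry of the double bond at C2-C7. The Z-alkene path runs `C[C@H:2]1[CH:7]=[C:1](Cl)[CH2:5][S:8]1(=O)=O>>C/[CH:2]=[CH:7]\[C:1](Cl)=[CH2:5].O=[S:8]=O`, with the methyl group on the same side as C1. The E-alkene path runs `C[C@@H:2]1[CH:7]=[C:1](Cl)[CH2:5][S:8]1(=O)=O>>C/[CH:2]=[CH:7]/[C:1](Cl)=[CH2:5].O=[S:8]=O`, with the methyl group on the opposite side.

B: What could be told from the structures alone, before any calculation?

A: The forecaster reasoned that the choice would rest on the methyl group on C2, since C5 had only hydrogens. It thought that the methyl group would turn outward on the way to the E-alkene and inward on the way to the Z-alkene. It reasoned that the inward turn would swing the methyl group past the inward hydrogen on C5 and close to S8 and its oxygens. It judged that this would cost energy in the transition state. The forecaster thought that the chlorine on C1 would act on both barriers nearly equally. The forecaster expected that the E-alkene path would have the lower barrier, and it guessed a size for the gap. For the energies, the level is ωB97M-V/def2-TZVP//B3LYP-D3(BJ)/def2-SVP in the gas phase and the energies are given in electronic energy, unless something else is named; a barrier is counted from the reactant at its lowest located minimum. On the order of the two barriers, the blind forecast that the E-alkene path would have the lower barrier holds: the barrier in electronic energy above the reactant at its lowest located minimum at ωB97M-V/def2-TZVP//B3LYP-D3(BJ)/def2-SVP in the gas phase on the E-alkene path, 32.4 kcal/mol, is lower than that on the Z-alkene path, 37.9 kcal/mol. The blind forecast of 3.0 kcal/mol for the gap by which the E-alkene path would lie below the other, both barriers taken in electronic energy above the reactant at its lowest located minimum at ωB97M-V/def2-TZVP//B3LYP-D3(BJ)/def2-SVP in the gas phase, came out 2.5 kcal/mol too small.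

B: And the gap itself?

A: In the calculation, the barrier in electronic energy above the reactant at its lowest located minimum at ωB97M-V/def2-TZVP//B3LYP-D3(BJ)/def2-SVP in the gas phase of the E-alkene path lies 5.5 kcal/mol below that of the Z-alkene path. The E-alkene path is favoured over the Z-alkene path, of the paths computed.

B: What do the two transition states look like side by side?

A: Bond orders are Wiberg bond orders in the IAO basis and charges are IAO charges, at B3LYP-D3(BJ)/def2-SVP. As for the place on the path, the transition state is central in both paths.

B: Do the two carbon-sulfur bonds and the carbons at their ends tell the paths apart?

A: On those counts, the two paths are about the same in the mean share of their change in bond order that the two breaking bonds have made, the charge on C2, the charge on C5 and the synchronicity, all at the transition state.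

B: Where can we look next?

A: At the atom that leaves. S8 loses both of its bonds to carbon in this step. At that atom, the charge on S8 at the E-alkene transition state, 1.52 e, is more positive than that at the Z-alkene transition state, 1.49 e.

B: And the far side of the reaction, with the molecules apart?

A: Both sides end with the same `O=S=O`, and the two dienes are the part that differs. Here, the reaction energy in electronic energy between the separate, relaxed molecules of the two sides at ωB97M-V/def2-TZVP//B3LYP-D3(BJ)/def2-SVP in the gas phase on the E-alkene path, 14.9 kcal/mol, is lower than that on the Z-alkene path, 19.8 kcal/mol.

B: What about the level used for the geometries?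

A: The barrier in electronic energy above the reactant at its lowest located minimum at B3LYP-D3(BJ)/def2-SVP in the gas phase on the E-alkene path, 19.2 kcal/mol, is lower than that on the Z-alkene path, 23.1 kcal/mol.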